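The forecaster saw the structures, the bonds that change, the level and the medium. It saw no number of the calculation. I start from the same place, with the reaction as drawn: `COC(=O)[C:5]#[N+:9][N-:6]C.COC[C:7](C)=[CH2:1]>>COC[C@@:7]1(C)[N:6](C)[N:9]=[C:5](C(=O)OC)[CH2:1]1`.

The step drawn here, read from left to right, is a 1,3-dipolar cycloaddition of a nitrile imine to an alkene.

Partner A is `C[N-:6][N+:9]#[C:5]C(=O)OC`, which bears C5, N6 and N9, and partner B is `[CH2:1]=[C:7](C)COC`, which bears C1 and C7.

I read the drawing atom by atom. C5 carries the ester group and is triple-bonded to N9. N9 bears a formal positive charge. N6 bears a formal negative charge and a methyl group. On the other side, C1 is the methylene end of the double bond. C7 carries a methyl group and a methoxymethyl group. Two bonds form, C5-C1 and N6-C7. C1-C7 drops to a single bond. The product is a five-membered ring, with N9 double-bonded to C5 and single-bonded to N6.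

Now the forecast, in brief. The forecaster pictured a reactive linear dipole with little distortion penalty. It judged the reaction strongly exothermic. The forecaster reasoned that two pi bonds would be exchanged for two sigma bonds and a ring. It concluded that the transition state should be early. The forecaster expected both forming distances to stay well beyond the final bond lengths. The forecaster expected C5-C1 to be fairly well developed at the saddle point. The forecaster expected N6-C7 to stay long because C7 would be the substituted and electrophilic-leaning end. The forecaster judged the electron-poor dipole and the alkyl-rich alkene to be reasonably matched. It concluded that the substitution at C7 should add only slightly to the barrier because N6-C7 would be barely formed at the saddle point.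

I leave the forecast there and turn to the calculation. Is there a saddle point at all? The calculation locates one, with a single imaginary frequency of 271i cm-1. Along the path the bonds change in one stage.

I take the two contacts one at a time, beginning with the carbon end. The optimised structure has C5-C1 measuring 1.51 Å at the product end of the path and C5-C1 measuring 2.27 Å at the transition state. The forecast of 2.15 Å for C5-C1 proved 0.12 Å too short, which counts as a hit.

Now the nitrogen end. The same path has N6-C7 measuring 1.50 Å at the product end of the path and N6-C7 measuring 2.57 Å at the transition state. The forecast of 2.50 Å for N6-C7 proved 0.07 Å too short, which counts as a hit.

Lengths alone are not enough for me, so I move to bond orders, and by bond order is meant the Wiberg bond order in the IAO basis, by charge the IAO charge, at B3LYP-D3(BJ)/def2-SVP. The bond order of N6-C7 at the transition state, 0.14, is smaller than that of C5-C1, 0.25. Beside them I find a C5-N9 bond order of 1.96 at the transition state, a C1-C7 bond order of 1.67 and an N6-N9 bond order of 1.53.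

How far has each new bond come? C5-C1 has made 25% of its change in bond order, and N6-C7 has made 15% of its change in bond order. The two forming bonds have made 20% of their change in bond order on average. The calculation also assigns a synchronicity of 0.75 at the transition state. The blind forecast that the transition state would be early holds: the saddle point is early.

Energies come next. What follows is electronic energy at ωB97M-V/def2-TZVP on geometries from B3LYP-D3(BJ)/def2-SVP in the gas phase, with each barrier counted from the separated molecules, wherever nothing else is named.

What does it cost to bend the partners into that geometry? The electronic distortion energy of partner A at B3LYP-D3(BJ)/def2-SVP in the gas phase, 11.1 kcal/mol, is larger than that of partner B, 3.4 kcal/mol. Against that cost stands an electronic interaction energy of -12.7 kcal/mol between the two distorted partners at the transition state at B3LYP-D3(BJ)/def2-SVP in the gas phase.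

I note the orbitals next. The gap from the HOMO of partner A to the LUMO of partner B at B3LYP-D3(BJ)/def2-SVP, 6.7 eV, is larger than the gap from the HOMO of partner B to the LUMO of partner A at B3LYP-D3(BJ)/def2-SVP, 5.8 eV. Charge flow is the following item. Partner A has taken up 0.04 e of charge at the transition state, and partner B has given up 0.04 e of charge at the transition state.

The step as a whole comes to a -73.4 kcal/mol reaction energy between the separate, relaxed molecules of the two sides, in electronic energy at ωB97M-V/def2-TZVP//B3LYP-D3(BJ)/def2-SVP in the gas phase.

One energy remains, the climb itself. In the calculation the step has a barrier of 7.2 kcal/mol above the separated molecules, in electronic energy at ωB97M-V/def2-TZVP//B3LYP-D3(BJ)/def2-SVP in the gas phase. The blind forecast of 11.0 kcal/mol for the barrier in electronic energy above the separated molecules at ωB97M-V/def2-TZVP//B3LYP-D3(BJ)/def2-SVP in the gas phase proved 3.8 kcal/mol too high.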